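Read from the drawn structures, the reacting atoms carry a phenyl group, a methyl group and a ring methylene: `C/[N+:8]([CH2-:4])=[CH:2]/c1ccccc1.C1[CH:3]=[CH:1]1>>C[N:8]1[CH2:4][C@H:1]2C[C@H:3]2[C@@H:2]1c1ccccc1`. The step drawn here, read from left to right, is a 1,3-dipolar cycloaddition of an azomethine ylide to an alkene. In the ylide `[CH2-:4]/[N+:8](C)=[CH:2]\c1ccccc1`, N8 bears the methyl group and the formal positive charge. It is joined by a double bond to C2, a carbon with one hydrogen and the phenyl group, and by a single bond to C4, a methylene carbon with the formal negative charge. The two ends of the ylide therefore differ as drawn: C2 bears the phenyl group, C4 two hydrogens. The alkene `[CH:1]1=[CH:3]C1` is cyclopropene. C1 and C3 are the two carbons of its double bond, each with one hydrogen, and the third ring atom is a methylene carbon bonded to both. Two bonds form: C2-C3 forms between the phenyl-bearing end of the ylide and one alkene carbon, and C4-C1 forms between the methylene end and the other. In the same step, C2-N8 drops to a single bond and C3-C1 drops to a single bond. At the saddle point of this step, the endo one, the reacting atoms C1, C2, C3, C4 and N8 form a ring of five atoms. The product `C[N:8]1[CH2:4][C@H:1]2C[C@H:3]2[C@@H:2]1c1ccccc1` is a bicycle: a new five-membered ring of N8, C4, C1, C3 and C2 shares the C3-C1 bond with the three-membered ring kept from the alkene. N8, now a neutral amine nitrogen, bears the methyl group, and C1, C2 and C3 are stereocentres as drawn. Gas phase, electronic energies, barriers from the complex of the two partners; the geometries come from B3LYP-D3(BJ)/def2-SVP. From the separated molecules this step's barrier at M06-2X/def2-TZVP reads -2.4 kcal/mol: the minus sign means that the saddle point lies below them; they first bind to a complex 5.4 kcal/mol below them, and from that complex the barriers here are counted. At M06-2X/def2-TZVP this step's barrier is 3.0 kcal/mol, at ωB97M-V/def2-TZVP 2.3 kcal/mol: a move by -0.7 kcal/mol. The 308 steps of its class computed alike show -0.3 kcal/mol in the median for that change, eight of ten between -0.6 kcal/mol and +0.2 kcal/mol: this step lies under the lower end of that span. A small median move, -0.3 kcal/mol: what counts on a next step of this class computed alike is the allowance, 0.5 kcal/mol around the barrier at M06-2X/def2-TZVP with the median added: it held in eight of ten or more of these steps. This step's own sum, 2.7 kcal/mol, misses its barrier at ωB97M-V/def2-TZVP by 0.4 kcal/mol: within the allowance; the allowance is the longer of the span's two sides, so a step beyond the span's nearer end can still lie within the allowance; with nothing added the two barriers lie 0.7 kcal/mol apart; this step is itself among the 308 steps counted.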